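`O=c1o[c:1](C(F)(F)F)[cH:7][cH:2][cH:3]1.CO[C:5]#[CH:8]>>CO[C:5]1=[CH:8][C@@:1]2(C(F)(F)F)OC(=O)[C@@H:3]1[CH:2]=[CH:7]2`

`O=c1o[c:1](C(F)(F)F)[cH:7][cH:2][cH:3]1.FC(F)(F)[C:5]#[CH:8]>>O=C1O[C@:1]2(C(F)(F)F)[CH:7]=[CH:2][C@H:3]1[C:5](C(F)(F)F)=[CH:8]2`

Each of the two reactions drawn here, read from left to right, is a Diels-Alder reaction of a 2-pyrone with an alkyne.

One group separates the two structures: the methoxy member carries a methoxy group on C5 of its alkyne, and the trifluoromethyl member carries a trifluoromethyl group on that same carbon. C5 is an atom that gains a bond in the reaction. The other alkyne carbon, C8, bears a hydrogen in both members. The pyrone is the same molecule in both: a six-membered ring of five carbons and one oxygen, with a carbonyl group on one of the carbons beside the ring oxygen. The other carbon beside that oxygen is C1, which bears a trifluoromethyl group of its own. From C1 the ring runs through C7 and C2 to C3, and C3 is bonded to the carbonyl carbon.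

Two bonds form, C3-C5 and C1-C8, and no bond breaks as drawn. C3-C2 and C7-C1 drop to single bonds, and C2-C7 rises to a double bond. C5-C8, a triple bond in the alkyne, is a double bond in the product. Each product is a bicyclic lactone with C1 and C3 as bridgeheads, joined by three bridges: C2-C7, C5-C8 and the ester link of ring oxygen and carbonyl carbon. The group that differs stands on C5, directly bonded to the bridgehead C3.

The energies in both media rest on the geometries optimised in the gas phase; at 1.0 kcal/mol or less a gap counts as too close to call; the barriers are given in electronic energy, all of them at B3LYP-D3(BJ)/def2-SVP; a barrier means, for both members, the height above the separated molecules.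

The methoxy member comes to a barrier of 16.8 kcal/mol in the gas phase, the trifluoromethyl member to one of 15.1 kcal/mol; the gap is 1.7 kcal/mol, and the lower barrier is the trifluoromethyl member's.

In a conductor-like polarizable continuum model of toluene, the methoxy member has a barrier of 17.8 kcal/mol and the trifluoromethyl member one of 15.8 kcal/mol; the gap is 2.0 kcal/mol, and the lower barrier is the trifluoromethyl member's.

From the gas phase to the conductor-like model of toluene the methoxy member's barrier moves by +1.0 kcal/mol and the trifluoromethyl member's by +0.7 kcal/mol; with its sign, as the trifluoromethyl member's barrier less the methoxy member's, the gap reads -1.7 kcal/mol and then -2.0 kcal/mol: a move of 0.3 kcal/mol.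

Taking the counted pairs of the class together, 533 pairs of 315 reactions, the same change of medium moves a barrier by 0.7 kcal/mol in the median and a pair's gap by 0.2 kcal/mol, sizes without sign; eight of ten gaps move by 0.5 kcal/mol or less; where the gap is called in the gas phase, in 344 pairs, the order holds in the conductor-like model of toluene in 320, turns in none and is too close to call in 24; the count takes in this pair too.

When a further pair of the class is taken up, the gap in the gas phase stands for the gap in the conductor-like model of toluene, give or take 0.5 kcal/mol in eight cases of ten; the barriers themselves move at least twice as far: 0.7 kcal/mol in the median against 0.2 kcal/mol; these numbers leave aside how near the continuum model comes to the truth.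

The gap of this pair moves by 0.3 kcal/mol, which lies within the 0.5 kcal/mol that covers eight cases of ten; the order of the two holds, with the trifluoromethyl member the lower in the gas phase as in the conductor-like model of toluene.

How often such an estimate holds was counted on some computed cases of the class; for further cases it may hold less often.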